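`[CH:5]#[N+:9][S-:6].Fc1cc(F)cc([C:3]#[N:8])c1`

Both reactions share one nitrile, `[N:8]#[C:3]c1cc(F)cc(F)c1`, whose aryl ring carries fluorines at the two positions meta to the cyano group. Both also share one reacting chain, in which N9 stands between C5 and S6. This chain adds across the cyano group, with C3 as its carbon and N8 as its nitrogen. The hydrogen member is drawn as `[CH:5]#[N+:9][S-:6].Fc1cc(F)cc([C:3]#[N:8])c1>>Fc1cc(F)cc(-[c:3]2[s:6][n:9][cH:5][n:8]2)c1`. Two bonds form, C5-N8 and S6-C3, while C5-N9 and N8-C3 are each drawn as triple bonds on the reactant side. The product, `Fc1cc(F)cc(-c2ncns2)c1`, carries a new five-membered ring attached to the aryl ring.

The one change lies in the group on C5: hydrogen in `[CH:5]#[N+:9][S-:6]`, and a 1,3-dioxolan-2-yl group in `[S-:6][N+:9]#[C:5]C1OCCO1`. C5 is itself an atom that gains a bond, and the group therefore stands directly on the reacting chain. S6, the other end of that chain, lies two bonds from C5 through N9. What does this one change do to the barrier? Does it alter the balance between the bond at the substituted atom and the bond at the other end? What happens to the charges on the reacting atoms, and where does each step end?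

For the barrier, energies are given in electronic energy at ωB97M-V/def2-TZVP//B3LYP-D3(BJ)/def2-SVP in the gas phase and a barrier is counted from the separated molecules, unless something else is named. In the calculation, from the hydrogen member to the 1,3-dioxolan-2-yl member the barrier in electronic energy above the separated molecules at ωB97M-V/def2-TZVP//B3LYP-D3(BJ)/def2-SVP in the gas phase goes down by 3.3 kcal/mol, from 8.2 kcal/mol to 4.9 kcal/mol.

The two transition states come next. Charges are IAO charges and bond orders are Wiberg bond orders in the IAO basis, at B3LYP-D3(BJ)/def2-SVP. The bond at the substituted atom is C5-N8, and S6-C3 closes the ring at the other end. How far has each come with hydrogen on C5? C5-N8 and S6-C3 are about equally far along at the transition state of the hydrogen member. And with the 1,3-dioxolan-2-yl group in that position? C5-N8 and S6-C3 are about equally far along at the transition state of the 1,3-dioxolan-2-yl member. The evenness of the bond changes has its own measure: the synchronicity at the transition state of the 1,3-dioxolan-2-yl member, 0.97, is larger than that at the transition state of the hydrogen member, 0.88. On the position along the path, the transition state is early in both members. The two members are about the same in the mean share of their change in bond order that the two forming bonds have made, the charge on S6 and the charge on C3, all at the transition state.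

The two ends of the bond C5-N8 are still to be examined. At C5, the atom bearing the group, the charge on C5 at the transition state of the 1,3-dioxolan-2-yl member, 0.16 e, is more positive than that at the transition state of the hydrogen member, 0.04 e. At N8, the atom that C5 bonds to, the charge on N8 at the transition state of the 1,3-dioxolan-2-yl member, -0.28 e, is more negative than that at the transition state of the hydrogen member, -0.24 e.

Where does each step end? In the computed energies of the two sides, the reaction energy in electronic energy between the separate, relaxed molecules of the two sides at ωB97M-V/def2-TZVP//B3LYP-D3(BJ)/def2-SVP in the gas phase for the 1,3-dioxolan-2-yl member, -62.7 kcal/mol, is lower than that for the hydrogen member, -61.4 kcal/mol. One further pair of barriers completes the comparison: the barrier in electronic energy above the separated molecules at B3LYP-D3(BJ)/def2-SVP in the gas phase for the hydrogen member, 4.4 kcal/mol, is higher than that for the 1,3-dioxolan-2-yl member, 0.7 kcal/mol.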